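`C/[N+:9]([O-:5])=[CH:1]/C1CC1.C/[CH:7]=[CH:6]/OC(F)(F)F`

Notes to self on this step. Look at the dipole first: N9 bears a methyl group and a formal positive charge, O5 sits on N9 with a formal negative charge, and C1 carries a cyclopropyl group and one hydrogen. On the alkene, C7 carries a methyl group and C6 carries a trifluoromethoxy group, each with one hydrogen. The step as drawn: `C/[N+:9]([O-:5])=[CH:1]/C1CC1.C/[CH:7]=[CH:6]/OC(F)(F)F>>C[N:9]1[O:5][C@@H:6](OC(F)(F)F)[C@H:7](C)[C@@H:1]1C1CC1`

The step drawn here, read from left to right, is a 1,3-dipolar cycloaddition of a nitrone to an alkene.

Two bonds form, C1-C7 and O5-C6. C1-N9 drops to a single bond, and C7-C6 drops to a single bond. The product ring has five atoms: N9, O5, C6, C7 and C1. The transition state here is the exo one, with the methyl group on C7 as the reference group.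

What would one expect from the structures alone? The forecaster reasoned that the trifluoromethyl group pulls density from the oxygen on C6. It judged that this oxygen should be a much weaker donor than an ordinary alkoxy oxygen. The alkene should then be less electron rich than a plain enol ether, and the barrier should sit somewhat above that of a simple vinyl ether. For the overall energy change, the forecaster reasoned that trading two pi bonds for two sigma bonds should be strongly exothermic. The forecaster thought that the lost delocalization of the dipole and the lost conjugation of the alkene should temper this. The weak donor on C6 should mean that the product gives up little stabilization.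

Now the height of the climb. Energies are given in electronic energy at ωB97M-V/def2-TZVP//B3LYP-D3(BJ)/def2-SVP in the gas phase and a barrier is counted from the separated molecules, unless something else is named. The calculation puts the saddle point at a 16.8 kcal/mol barrier above the separated molecules, in electronic energy at ωB97M-V/def2-TZVP//B3LYP-D3(BJ)/def2-SVP in the gas phase. On that height, the blind forecast of 14.0 kcal/mol for the barrier in electronic energy above the separated molecules at ωB97M-V/def2-TZVP//B3LYP-D3(BJ)/def2-SVP in the gas phase turned out 2.8 kcal/mol too low.

That value is bare electronic energy, and the other kinds of energy come next, one at a time. Zero-point energy gives an 18.4 kcal/mol barrier above the separated molecules, in electronic energy with zero-point energy at ωB97M-V/def2-TZVP//B3LYP-D3(BJ)/def2-SVP in the gas phase. With enthalpy the step shows a 17.6 kcal/mol barrier above the separated molecules, in enthalpy at ωB97M-V/def2-TZVP//B3LYP-D3(BJ)/def2-SVP in the gas phase.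

Free energy is the next stop. The free energy of activation is the gap in free energy between the saddle point and the starting molecules, the quantity a rate constant depends on. Harmonic treatment of the vibrations gives a 33.2 kcal/mol barrier above the separated molecules, in free energy (harmonic, 1 atm) at ωB97M-V/def2-TZVP//B3LYP-D3(BJ)/def2-SVP in the gas phase. Changing only the standard state gives a 31.3 kcal/mol barrier above the separated molecules, in free energy (harmonic, 1 M) at ωB97M-V/def2-TZVP//B3LYP-D3(BJ)/def2-SVP in the gas phase. The Grimme treatment of the low modes gives a 33.2 kcal/mol barrier above the separated molecules, in free energy (low modes after Grimme, 1 atm) at ωB97M-V/def2-TZVP//B3LYP-D3(BJ)/def2-SVP in the gas phase, and its counterpart at the other standard state is a 31.4 kcal/mol barrier above the separated molecules, in free energy (low modes after Grimme, 1 M) at ωB97M-V/def2-TZVP//B3LYP-D3(BJ)/def2-SVP in the gas phase.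

Back to electronic energy, this time varying the level of theory. With the saddle point and the minima on both sides kept as optimised at B3LYP-D3(BJ)/def2-SVP, the barrier in electronic energy above the separated molecules in the gas phase comes to 10.5 kcal/mol at B3LYP-D3(BJ)/def2-SVP, 14.8 kcal/mol at M06-2X/6-311+G(d,p), 17.9 kcal/mol at M06-2X/def2-TZVP and 16.8 kcal/mol at ωB97M-V/def2-TZVP. Taking the gaps one at a time, set against B3LYP-D3(BJ)/def2-SVP, M06-2X/6-311+G(d,p)//B3LYP-D3(BJ)/def2-SVP raises the barrier, counted from the separated molecules, by 4.3 kcal/mol; both barriers are in electronic energy in the gas phase. Likewise, set against B3LYP-D3(BJ)/def2-SVP, M06-2X/def2-TZVP//B3LYP-D3(BJ)/def2-SVP raises the barrier, counted from the separated molecules, by 7.4 kcal/mol; both barriers are in electronic energy in the gas phase.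

Last, where the step leads. The path shows a reaction energy of -30.6 kcal/mol between the minima at the two ends of the path, in electronic energy at ωB97M-V/def2-TZVP//B3LYP-D3(BJ)/def2-SVP in the gas phase. The geometry's own level has a reaction energy of -22.7 kcal/mol between the minima at the two ends of the path, in electronic energy at B3LYP-D3(BJ)/def2-SVP in the gas phase. The calculation gives a reaction energy of -38.7 kcal/mol between the separate, relaxed molecules of the two sides, in electronic energy at ωB97M-V/def2-TZVP//B3LYP-D3(BJ)/def2-SVP in the gas phase. The blind forecast of -30.0 kcal/mol for the reaction energy in electronic energy between the separate, relaxed molecules of the two sides at ωB97M-V/def2-TZVP//B3LYP-D3(BJ)/def2-SVP in the gas phase turned out 8.7 kcal/mol too high.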